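`CC[N:4]([SiH3:9])[C:5](C)=[O:6]>>CC/[N:4]=[C:5](\C)[O:6][SiH3:9]` and `C[C:5](=[O:6])[N:4](CC#N)[SiH3:9]>>C/[C:5]([O:6][SiH3:9])=[N:4]\CC#N`.

One class holds both reactions shown: taken from left to right as drawn, either one is a 1,3-shift of a silyl group from nitrogen to oxygen.

The ethyl member and the cyanomethyl member share one core: N4 joined to C5, C5 carrying O6 and a methyl group, and a silyl group around Si9. On the left-hand side of each stands an amide with Si9 on nitrogen; on the right-hand side stands an open-chain molecule with Si9 on oxygen. The right-hand side has the new Si9-O6 bond, and Si9-N4 is gone. N4-C5 rises to a double bond, and C5-O6 drops to a single bond. The one changed group stands on N4: an ethyl group in the ethyl member, a cyanomethyl group in the cyanomethyl member. It sits on that atom on both sides, bonded through its methylene carbon. The cyano group stands further off, on that methylene carbon.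

Reactants and products keep the structures optimised at B3LYP-D3(BJ)/def2-SVP, where their harmonic frequencies are computed as well; either member's reaction energy is a difference between the reactant and the product, each at its lowest located minimum: right-hand side less left-hand side; lower means further towards the negative; at 1.0 kcal/mol or less apart, two reaction energies are too close to call; only the kind of energy changes; level and medium stay B3LYP-D3(BJ)/def2-SVP and the gas phase; the zero-point-corrected energy of a molecule is its electronic energy together with what its harmonic vibrations hold at absolute zero.

The ethyl member has a reaction energy of 5.8 kcal/mol in electronic energy, the cyanomethyl member one of 4.7 kcal/mol; the cyanomethyl member's reaction energy is the lower of the two, by 1.1 kcal/mol.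

The reaction energies in the zero-point-corrected energy are 5.5 kcal/mol (the ethyl member) and 4.4 kcal/mol (the cyanomethyl member): a difference of 1.1 kcal/mol, and the cyanomethyl member lies lower.

Run the cyanomethyl member's reaction forwards and the ethyl member's backwards, on paper: the energy of that exchange is the cyanomethyl member's reaction energy less the ethyl member's.

The shifts from electronic energy to the zero-point-corrected energy are -0.3 kcal/mol (the ethyl member) and -0.3 kcal/mol (the cyanomethyl member); the difference is -1.1 kcal/mol both times: unchanged to the tenth.

From 160 reactions of this class 216 pairs were formed and counted: a pair's difference changes by a median of 0.2 kcal/mol, against 0.4 kcal/mol for a reaction energy alone, both as sizes; in eight pairs out of ten the change is 0.3 kcal/mol or less; ranking is possible in electronic energy for 95 pairs: in the zero-point-corrected energy the ranking comes out the same in 87, opposite in none, too close to call in 8; the pairs counted for the class include this pair.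

If a further pair from the class is to be judged, the difference in electronic energy serves as the estimate in the zero-point-corrected energy, to within 0.3 kcal/mol eight times out of ten; the ranking is kept in 87 of 95 ranked pairs; a difference changes by 0.2 kcal/mol in the median, a reaction energy on its own shifts by 0.4 kcal/mol: at least twice as much; the counts compare one setting with the other and give no verdict on the harmonic treatment.

In this pair the difference is the same to the tenth at both settings, within the rule's 0.3 kcal/mol; in electronic energy as in the zero-point-corrected energy, the lower reaction energy belongs to the cyanomethyl member.

How often such an estimate holds was counted on some computed cases of the class; for further cases it may hold less often.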